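In `Cc1c(C)c2c(c(C)c1O)CC[C@@](C)(COc1ccc(C[CH:9]Cl)cc1)O2.COC(=O)[CH:6]=[CH2:7]>>COC(=O)[CH:6][CH2:7][C@H:9](Cl)Cc1ccc(OC[C@]2(C)CCc3c(C)c(O)c(C)c(C)c3O2)cc1`, C9-C7 forms, joining the radical carbon of the substrate to the methylene end of the methyl acrylate. No bond breaks as drawn. C7-C6 drops to a single bond in the same step. What happens here is an attack of a carbon radical on an alkene that bears an acceptor group.

The groups beside the reacting atoms can be read directly from the drawing. C9 carries chlorine, one hydrogen and a methylene group that links it to a benzene ring. C6 carries one hydrogen and the ester group, and C7 carries two hydrogens. In the product, C6 is the radical carbon and C9 bears a defined configuration. The rest of the substrate, an aryl ether joined through a methylene group to a six-membered oxygen ring fused to a methylated phenol, contains no atom of either changing bond.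

The drawing leaves the geometry of the transition state open. How far apart are C9 and C7 there, and how does that separation compare with the finished bond? The computation shows a C9-C7 separation of 2.28 Å at the saddle point, against C9-C7 measuring 1.53 Å at the path's product end. And what of the alkene bond, which C6 and C7 share? Its three lengths are C7-C6 measuring 1.32 Å in the path's first minimum, C7-C6 measuring 1.35 Å in the transition structure and C7-C6 measuring 1.48 Å at the path's end.

Two energetic questions remain: how high is the barrier, and where does the step finish? For these, the scale is gas-phase electronic energy, from the partners' complex. Both energies and geometries were computed with OrbMol v2 (a neural network potential). The addition has a 5.7 kcal/mol barrier. The step closes with a reaction energy of -27.2 kcal/mol, from start to end of the path. The barrier is counted from one conformer and arrangement of the partners, and a lower one is not ruled out. The potential imitates ωB97M-V in def2-TZVPD.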